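For the step `C[C:1](=O)[NH:9][CH2:4]C>>[H]/[N:9]=[CH:4]\C.C[CH:1]=O`, which bonds change, and how far does its barrier move between two kinds of calculation?

C1-H4 forms, C4-H4 breaks, N9-C1 breaks, and C4-N9 rises to a double bond, all in the same step. The steps of its class are taken from two public data sets and computed anew: those in which the same pattern of bonds between the same elements forms, breaks and changes in order. Now let us go through the structures slowly. The reactant is the ethyl amide of acetic acid, a neutral open chain. Read its labels along that chain. C1 is the carbonyl carbon, and it carries a methyl group, a doubly bonded oxygen and N9. N9 is the amide nitrogen, and it carries one hydrogen and links C1 to C4. C4 is the methylene carbon of the ethyl group, and it carries a methyl group, N9, H4 and one other hydrogen. So C1 and C4 are the two carbons attached to N9, and H4 starts on C4, with N9 between it and C1. The drawn reaction holds no metal, no added reagent and no formal charge: one neutral molecule stands on the left and two neutral molecules stand on the right. H4 passes from C4 to C1, and the link between C1 and N9 is cut. At the saddle point the reacting atoms C1, N9, C4 and H4 form a ring of four atoms. The two methyl groups, the oxygen on C1, the hydrogen on N9 and the other hydrogen on C4 stay where they are drawn. One product is acetaldehyde, in which C1 now bears the former H4. The other is ethanimine, in which the new double bond joins C4 and N9, and N9 now has only C4 and its one hydrogen as neighbours.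

On geometries from B3LYP-D3(BJ)/def2-SVP throughout: electronic energies in the gas phase, with barriers from the minimum at the reactant end of the path. This step's barrier is 90.8 kcal/mol at M06-2X/def2-TZVP and 89.8 kcal/mol at ωB97M-V/def2-TZVP: it moves by -1.0 kcal/mol. The class's own record, 86 steps computed alike: a median move of -1.1 kcal/mol, eight of ten from -2.0 kcal/mol to -0.3 kcal/mol: this step lies inside that span. For a next step of this class computed alike: add the class's median to the barrier at M06-2X/def2-TZVP and allow for 0.9 kcal/mol: in eight of ten or more of these steps the sum lay that near the barrier at ωB97M-V/def2-TZVP. For this step too the sum came within the allowance: 89.7 kcal/mol, 0.1 kcal/mol from its barrier at ωB97M-V/def2-TZVP; taken as it is, the barrier at M06-2X/def2-TZVP misses that at ωB97M-V/def2-TZVP by 1.0 kcal/mol; this step is one of the 86 steps counted.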